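`C[SiH2:1][CH2:3]/[CH:4]=[CH:7]/c1ccc(F)cc1>>C[SiH2:1][C@H:7](c1ccc(F)cc1)[CH:4]=[CH2:3]`

`COC/[CH:7]=[CH:4]/[CH2:3][SiH2:1]C>>COC[C@H:7]([CH:4]=[CH2:3])[SiH2:1]C`

As drawn, from left to right, either reaction is a 1,3-silyl shift of an allylsilane.

The reacting skeleton is the same in the 4-fluorophenyl member and in the methoxymethyl member: a silicon atom, Si1, carrying one methyl group and two hydrogens, is bonded to the methylene carbon C3, and C3 is bonded to C4, which is joined by a double bond to C7. In both reactions Si1-C7 forms and Si1-C3 breaks, so the silicon atom ends up on the other terminus of the three-carbon unit. In the same step C3-C4 rises to a double bond and C4-C7 drops to a single bond. The one group that is changed stands on C7, an atom that gains a bond to silicon, and so it sits directly on a reacting atom. In the 4-fluorophenyl member this group is a benzene ring with a fluorine atom para to the point of attachment; in the methoxymethyl member it is a methylene group linked through oxygen to a methyl group. Each product has a terminal vinyl unit made up of C3 and C4, attached to C7, and C7 is now a stereocentre carrying Si1, one hydrogen and the varied group.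

Both members' barriers are counted from the reactant at its lowest located minimum; both media are asked on one set of geometries, optimised in the gas phase; which barrier is the lower is said only for gaps over 1.0 kcal/mol; the kind of energy and the level stay the same throughout: electronic energy, at B3LYP-D3(BJ)/def2-SVP.

The 4-fluorophenyl member's barrier stands at 47.9 kcal/mol and the methoxymethyl member's at 52.0 kcal/mol in the gas phase; the 4-fluorophenyl member's is the lower by 4.1 kcal/mol.

In a conductor-like polarizable continuum model of toluene the calculation gives 47.3 kcal/mol for the 4-fluorophenyl member and 51.4 kcal/mol for the methoxymethyl member; the gap is 4.1 kcal/mol, and the lower barrier is the 4-fluorophenyl member's.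

The barriers move by -0.6 kcal/mol for the 4-fluorophenyl member and by -0.6 kcal/mol for the methoxymethyl member between the gas phase and the conductor-like model of toluene; the gap, the methoxymethyl member's barrier less the 4-fluorophenyl member's, stays at +4.1 kcal/mol: no move, to the tenth.

For the 245 pairs counted in this class, which 186 reactions make up, a single barrier moves by a median of 0.6 kcal/mol, the gap of a pair by a median of 0.2 kcal/mol, signs left aside; eight of ten gaps keep within 0.5 kcal/mol; 158 of the pairs have a gap that is called in the gas phase: in the conductor-like model of toluene the order is kept in 154 of these, turned round in none and too close to call in 4; this pair is among those counted.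

With a further pair of the class in view, the gap in the conductor-like model of toluene is usually found within 0.5 kcal/mol of the gap in the gas phase; a barrier by itself moves by 0.6 kcal/mol in the median, at least twice as far as a gap (0.2 kcal/mol); what is counted is how the change of medium carries through a pair, not the error of the continuum model.

Worked on this pair: a move of 0.0 kcal/mol, within the 0.5 kcal/mol that eight of ten keep; the pair's order holds: the 4-fluorophenyl member has the lower barrier in the gas phase and in the conductor-like model of toluene.

How often such an estimate holds was counted on some computed cases of the class; for further cases it may hold less often.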